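Groups at the reacting atoms come before anything else, read straight off `C/[N+:5]([CH2-:4])=[CH:3]/[C:8](C)=[O:10].N#CC[CH:1]=[CH2:2]>>C[N:5]1[CH2:4][C@@H:1](CC#N)[CH2:2][C@@H:3]1[C:8](C)=[O:10]`. As drawn, from left to right, this step is a 1,3-dipolar cycloaddition of an azomethine ylide to an alkene.

Left side, the ylide: C3 carries one hydrogen and an acetyl group, attached through its carbonyl carbon C8, with O10 as the carbonyl oxygen and a methyl group as the other substituent on C8. C4 is a methylene end and bears the formal negative charge. N5, between C3 and C4, bears a methyl group and the formal positive charge, and it is drawn double-bonded to C3. Left side, the alkene: C2 is a methylene end, and C1 carries one hydrogen and the cyanomethyl group. The cyano group stands one carbon away from C1, on that side chain, whereas the carbonyl group stands directly on C3.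

Right side: one neutral molecule, a saturated five-membered ring with one nitrogen in it. Its ring runs through N5, C3, C2, C1 and C4. C3-C2 forms and C4-C1 forms. C2-C1 drops to a single bond. The double bond drawn at N5 is gone as well, and N5 and C4 carry no formal charge. C1 and C3 are the product's two stereocentres, each drawn with a defined configuration.

Reaction energies are differences between the separate, relaxed molecules of the two sides; the comparison is of electronic energies in the gas phase; the two levels differ in how the energy is computed, not in the structures: the geometries are those of B3LYP-D3(BJ)/def2-SVP. From M06-2X/def2-TZVP to ωB97M-V/def2-TZVP this step's reaction energy goes from -53.1 kcal/mol to -57.1 kcal/mol: the reaction energy shifts by -4.0 kcal/mol. Among the 449 steps counted for this class, shifts run from -5.3 kcal/mol to -3.6 kcal/mol in eight cases of ten, with a median of -4.5 kcal/mol; this step, one of those counted, lies inside that span. For a further step in this class, the reaction energy at ωB97M-V/def2-TZVP is estimated as the one at M06-2X/def2-TZVP less 4.5 kcal/mol, with a margin of 0.9 kcal/mol, that span's farthest reach from its median; the margin tells how well the one level can stand in for the other in this class, not how accurate either is. Applied to this step, the rule turns -53.1 kcal/mol into -57.6 kcal/mol (less 4.5 kcal/mol), where ωB97M-V/def2-TZVP gives -57.1 kcal/mol; the difference, 0.5 kcal/mol, is inside the margin.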